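How do I read two reactions side by side, starting from nothing but their drawings?

Begin with the starting structure of the first reaction, `c1c[cH:9]c([NH2:10])o1`, and set the starting structure of the second reaction, `C[C:2]1=[CH:8]C[C:4](O)=[CH:11]C1`, beside it. Go through the named atoms slowly and ask what each one is bonded to.

The first structure is a furan: a ring of five atoms, four of them carbon and one oxygen, drawn with two double bonds. An amino group sits on the ring carbon next to the oxygen, and its nitrogen carries the label N10. The other ring neighbour of that carbon is C9, and C9 bears the hydrogen H9. The two remaining ring carbons bear hydrogens of their own, and N10 has its hydrogens as well.

The second structure is a ring of six carbon atoms with two double bonds in it, C2-C8 and C4-C11. C2 carries a methyl group and C4 carries a hydroxy group. C8 and C11 each bear a hydrogen. The two double bonds are kept apart by two methylene groups: one joins C8 to C4, the other joins C11 to C2. The remaining hydrogens sit on those methylene groups, on the methyl group and on the hydroxy oxygen.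

Now look at where each one ends. The first reaction ends at `C1=[C:9]=C([NH3+:10])O[CH-]1`. Follow H9: it has left C9 and stands on N10. Two bonds change on the list, one each way: C9-H9 breaks and N10-H9 forms. The carbon that carries N10 is also bonded to C9, which puts one atom between the place H9 leaves and the place it reaches. The rest of the drawing has been rewritten around that shift. N10 now bears a formal positive charge. The ring carbon on the other side of the oxygen bears a formal negative charge. C9 has no hydrogen at the end and is drawn with a double bond to each of its ring neighbours. The ring still counts five atoms and still holds its oxygen.

The second reaction ends at `C[C@:2]12C[C@H:11]1[C@@:4]1(O)C[C@H:8]12`. Here C4-C8 forms and C2-C11 forms. C4-C11 drops to a single bond, and C2-C8 drops to a single bond. Count the rings in the end structure. C2, C11, C4 and C8 make a ring of four atoms. C2-C11 closes a ring of three atoms with the methylene group that joined those two carbons, and C4-C8 closes a second ring of three atoms with the other methylene group. The drawing began with one ring and ends with three. The methyl group remains on C2 and the hydroxy group remains on C4. No double bond is left in the drawing, and no formal charge appears in it.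

Lay the two drawings next to each other. Both start from a ring, and in both a group with a nitrogen or an oxygen sits on a carbon of a double bond. The ring of the first holds an oxygen, while the ring of the second holds carbon alone. The first relocates a hydrogen and ends with two opposite formal charges on a ring of unchanged size. The second leaves every hydrogen on its carbon or oxygen, joins carbon to carbon and ends uncharged with new rings.

Seen as a pair, in the first reaction a hydrogen is among the atoms whose bonds form or break, in the second reaction none is; both start from one molecule and end as one; the two are paired because their electronic barriers lie within 5.0 kcal/mol, their heavy atoms within three, they share no molecule and are not of one class.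

The level is ωB97M-V/def2-TZVP on geometries from B3LYP-D3(BJ)/def2-SVP in the gas phase throughout; each barrier is counted from the minimum at the reactant end of the path. Temperature 298.15 K; zero-point and thermal terms from a frequency calculation at B3LYP-D3(BJ)/def2-SVP.

The first reaction's barrier in kcal/mol: electronic energy 87.7; with zero-point energy 84.8; enthalpy 84.4; free energy (harmonic, 1 atm) 85.8; free energy (low modes after Grimme, 1 M) 85.3. For the second reaction, in kcal/mol: 88.7 in electronic energy, 86.7 with zero-point energy, 86.2 as an enthalpy, 87.5 as a free energy (harmonic, 1 atm), 87.4 as a free energy (low modes after Grimme, 1 M).

From 1 atm to 1 M neither free-energy barrier moves: in each reaction one species becomes one saddle point. Apart from the standard state, the last step moves the first reaction's barrier by -0.5 and the second's by -0.1 kcal/mol: the low modes' treatment after Grimme.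

The two barriers, within 1.0 kcal/mol of each other in electronic energy, lie 2.1 kcal/mol apart in free energy (low modes after Grimme, 1 M), the second reaction's the higher. Zero-point energy changes the first reaction's barrier less the second's by -0.9, the step to enthalpy by +0.1, the step to free energy by +0.1 and the last step by -0.4 kcal/mol: -1.1 kcal/mol in all, from -1.0 kcal/mol in electronic energy to -2.1 kcal/mol in free energy (low modes after Grimme, 1 M); a plus raises the first reaction's barrier against the second's. No other step moves the gap as far as zero-point energy does; among pairs of this kind (a hydrogen at the changing bonds in one reaction alone; both from one molecule to one) chosen as this one is, computed alike, in which one step leads at all, it is that step in 74 of every 100. Zero-point energy shifts the first reaction's barrier by -2.9 and the second reaction's by -2.0 kcal/mol; the lower of the two steps is the first reaction's.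

In the furan as drawn, C9-H9 sits on the ring, at the carbon right beside the one that carries the amino group. As drawn, the first reaction starts with five bonds to hydrogen, the second with ten. Above 2,500 cm-1 the first reaction has five modes in the reactant and four at the saddle point, the second ten and ten; in both the first count equals the number of bonds to hydrogen atoms; in the first reaction one bond to hydrogen breaks, C9-H9, and one such mode is missing at the saddle point; in the second reaction none breaks and none is missing. Of the two zero-point steps the modes above 2,500 cm-1 give -5.1 in the first reaction and +0.5 kcal/mol in the second, the lower in the first reaction; all other modes together give +2.2 in the first and -2.5 kcal/mol in the second. In this pair, as in 79 of 100 of its kind, the lower zero-point step is that of the reaction with a hydrogen among the atoms whose bonds form or break; here every pair of the kind is counted, whichever step leads, and only the two zero-point steps are compared. Stretches of bonds to hydrogen make up the modes above 2,500 cm-1; the first reaction's saddle point has one such stretch fewer than the reactant, that of the bond to hydrogen that breaks, and that stretch's zero-point energy comes off the barrier; all other modes together close again 4.7 kcal/mol of the gap of 5.6 kcal/mol that the modes above 2,500 cm-1 put between the two zero-point steps.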